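`CO[Si](OC)(OC)[C@H:1]1[CH:9]=[CH:2][CH2:3]1`

A trimethoxysilyl group sits on C1, joined to that carbon through silicon, and it is the one substituent anywhere on the reacting atoms: C1 otherwise carries a single hydrogen, C9 and C2 carry one hydrogen each, and C3 is a plain methylene with two. The step as drawn is `CO[Si](OC)(OC)[C@H:1]1[CH:9]=[CH:2][CH2:3]1>>CO[Si](OC)(OC)/[CH:1]=[CH:9]\[CH:2]=[CH2:3]`. As drawn, from left to right, this step is an electrocyclic ring opening of a cyclobutene.

Start with the left side. The reactant is a four-membered carbon ring with one double bond in it, and the silicon group hangs off one of the saturated ring carbons. Going round that ring by label, C1 is bonded to C9, C9 is double-bonded to C2, C2 is bonded to C3, and C3 closes back onto C1. C9 and C2 are therefore the two alkene carbons, while C1 and C3 are the two saturated ones, bonded to each other. C1 is drawn as a stereocentre in the reactant; in the product it is an alkene carbon.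

The right side is an open chain of four carbons with two double bonds, and the chain runs C1, C9, C2, C3. The silicon group stands at the C1 end, and the C3 end is a methylene end. Reactant and product have the same formula, so one molecule rearranges and there is no partner.

Now the bonds. The ring bond C1-C3 breaks, and this is the one bond lost. C1-C9 rises to a double bond. C2-C3 rises to a double bond. C9-C2 drops to a single bond. All four ring carbons take part in the change, and C9 and C2 stay joined as the middle of the chain. The new C1-C9 double bond is drawn with silicon and C2 on the same side. Silicon stays on C1 throughout, and the three methoxy groups stay on silicon.

How far a bond has come means the share that it has made of its change in Wiberg bond order between the path's two ends; energies are electronic, at B3LYP-D3(BJ)/def2-SVP, in the gas phase, counted from the minimum at the reactant end of the path. The barrier comes to 29.8 kcal/mol, the reaction energy to -11.6 kcal/mol. The saddle point in numbers: C1-C3 2.16 Å (bond order 0.60). At the saddle point the breaking bond has come 43% of its way; its class, 210 steps computed alike, has a median of 45%, with eight of ten from 41% to 49%: this step lies inside that span. Of these steps the half with a reaction energy of -9.5 kcal/mol or under has its saddle points at a median of 46%, the other half at 43%: 3 points apart, the more downhill half the further along, but step by step no tie bears it out (a correlation of +0.08 between reaction energy and progress): in this class the two halves do not part clearly; this step is of the more downhill half. Three classes computed alike, in the order of their median reaction energies, each with that median and with the median of how far the bonds have come at its saddle points: a diimide reduction of an alkene, 222 steps: -71.4 kcal/mol, 21%; a 1,3-dipolar cycloaddition of a diazo compound to an alkene, 657 steps: -23.3 kcal/mol, 34%; this step's class, 210 steps: -9.5 kcal/mol, 45%. On a next step of this step's class allow for 4 points to either side of the class's median: eight of ten or more of its steps lie within that. At the more reliable ωB97M-V/def2-TZVP the median reaction energy for the 1,3-dipolar cycloaddition of a diazo compound to an alkene would be about -31 kcal/mol in place of -23.3 kcal/mol.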